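`Cl[C:6]#[N+:8][O-:4].CC/[CH:7]=[CH:3]\C>>CC[C@@H:7]1[O:4][N:8]=[C:6](Cl)[C@@H:3]1C`

`Cl[C:6]#[N+:8][O-:4].C/[CH:3]=[CH:7]\CO>>C[C@H:3]1[C:6](Cl)=[N:8][O:4][C@H:7]1CO`

Taken from left to right as drawn, the one reaction is a 1,3-dipolar cycloaddition of a nitrile oxide to an alkene and so is the other.

One group is changed between the two structures: the ethyl member carries an ethyl group on C7 where the hydroxymethyl member carries a hydroxymethyl group. On the left-hand side of each reaction stand two molecules: the same nitrile oxide, with a triple bond C6-N8 and formal charges on N8 and O4, and an alkene with a double bond C3-C7. On the right-hand side stands one molecule, a five-membered ring of O4, N8, C6, C3 and C7, with no formal charges. Two bonds are new in it, C6-C3 and O4-C7. No bond is gone outright: C3-C7 drops to a single bond, and C6-N8 is a double bond there. The changed group sits directly on C7, an atom whose bonds change: on the left-hand side C7 is an alkene carbon, on the right-hand side a ring carbon bonded to O4.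

Neither kind of energy has structures of its own: structures and harmonic frequencies are those of B3LYP-D3(BJ)/def2-SVP; two reaction energies within 1.0 kcal/mol of each other are too close to call; otherwise the more negative one is named as the lower; either member's reaction energy is a difference between the separate, relaxed molecules of the two sides: right-hand side less left-hand side; only the kind of energy changes; level and medium stay B3LYP-D3(BJ)/def2-SVP and the gas phase; each free energy is that of ideal gases at 1 atm and 298.15 K; both reactions join two molecules into one; the entropy lost with the free motion of two molecules enters only the free energy, with a plus sign.

For the reaction energy in electronic energy the calculation returns -55.6 kcal/mol for the ethyl member and -58.7 kcal/mol for the hydroxymethyl member: the hydroxymethyl member is lower in reaction energy by 3.1 kcal/mol.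

The reaction energies in free energy are -36.2 kcal/mol (the ethyl member) and -39.2 kcal/mol (the hydroxymethyl member); the hydroxymethyl member's reaction energy is the lower of the two, by 3.0 kcal/mol.

The difference, the hydroxymethyl member's reaction energy less the ethyl member's, is itself a reaction energy: that of a formal exchange, the hydroxymethyl member's reaction run forwards and the ethyl member's run backwards.

Between electronic energy and free energy the shifts in reaction energy are +19.4 kcal/mol for the ethyl member, +19.5 kcal/mol for the hydroxymethyl member: the difference goes from -3.1 kcal/mol to -3.0 kcal/mol, a change of 0.1 kcal/mol.

For 865 pairs from 961 reactions of the class, the median shift of a reaction energy is 17.2 kcal/mol in size, the median change of a difference 0.5 kcal/mol; eight in ten differences change by 1.0 kcal/mol or less; a lower member can be named in electronic energy in 624 pairs: in free energy the same member is lower in 553, the other in none, and the call is too close in 71; this pair was itself counted.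

Looking ahead to the next pair of this class, the difference in free energy can be put equal to the one in electronic energy, a rule that is off by 1.0 kcal/mol or less eight times out of ten; in 553 of the 624 ranked pairs the lower member stays the same; the 0.5 kcal/mol of a difference compares with 17.2 kcal/mol for a reaction energy on its own: at least double; what is measured is the change of the kind of energy, not the error of the harmonic treatment.

Carried over unchanged, this pair's difference would be off by 0.1 kcal/mol, within the 1.0 kcal/mol allowed; in electronic energy as in free energy, the lower reaction energy belongs to the hydroxymethyl member.

How often such an estimate holds was counted on some computed cases of the class; for further cases it may hold less often.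

With the geometries unchanged, a better level, ωB97M-V/def2-TZVP, gives electronic reaction energies of -62.9 kcal/mol for the ethyl member and -66.2 kcal/mol for the hydroxymethyl member.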